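Two bonds have to be made and three broken in `C#[C:6][N:9](C)C.C[CH2:8][OH:7]>>C[CH:8]=[O:7].C[NH:9]C.C#[CH:6]`: H8-C6 and H7-N9 form, and C8-H8, O7-H7 and N9-C6 break. On the left stands `C#[C:6][N:9](C)C`, an alkyne whose carbon C6 carries a dimethylamino group through N9, next to ethanol, `C[CH2:8][OH:7]`, with H8 on its carbon C8 and H7 on its oxygen O7. On the right stand three molecules: acetaldehyde `CC=O`, dimethylamine `CNC` and acetylene `C#C`.

Follow the two hydrogens. H8 starts on C8 and ends on C6, where it takes the place of the nitrogen. H7 starts on O7 and ends on N9, which leaves as the amine. With both hydrogens gone from the ethanol, C8-O7 rises to a double bond. The bookkeeping is this: ethanol loses two hydrogens and becomes the aldehyde, and the other partner takes them up and comes apart into dimethylamine and acetylene. Both new bonds are bonds to hydrogen, and so are two of the three that break; N9-C6 is the one breaking bond between two heavy atoms. The triple bond at C6 stands on both sides as drawn, and so do the methyl groups on C8 and N9. At the transition state the reacting atoms form a ring of six atoms, going round C6, H8, C8, O7, H7 and N9.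

That leaves several things open. Where along the path does the transition state lie? How high is it? Do the hydrogen transfers and the loss of N9-C6 run together, or does one come after the other? And does an intermediate lie on the way?

Ground rules for the figures come in here: barriers are counted from the complex of the two partners; unless something else is named they are given in electronic energy, in the gas phase, at B3LYP-D3(BJ)/def2-SVP. For the bonds, by bond order is meant the Wiberg bond order in the IAO basis, by charge the IAO charge.

Take the location of the top of the climb. The transition state comes at 34% of the stretch of the path in which the bonds change, and judged by how far the bond changes have come, the transition state is central. What to look at there is the distance of H8 to C6 and to C8, of H7 to N9 and to O7, and the length of N9-C6. At 34% of the stretch of the path in which the bonds change the electronic energy at B3LYP-D3(BJ)/def2-SVP in the gas phase is 59.1 kcal/mol above the complex of the two partners, with H8-C6 at 1.26 Å (bond order 0.54), H7-N9 at 1.21 Å (0.51), C8-H8 at 1.43 Å (0.37), O7-H7 at 1.27 Å (0.37), N9-C6 at 1.46 Å (0.92).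

The climb for this step comes out as a 59.1 kcal/mol barrier in electronic energy above the complex of the two partners at B3LYP-D3(BJ)/def2-SVP in the gas phase. A second figure for this climb is a 66.9 kcal/mol barrier in electronic energy above the complex of the two partners at ωB97M-V/def2-TZVP//B3LYP-D3(BJ)/def2-SVP in the gas phase.

Now the sequence, and the bond to watch is N9-C6. On the ethanol side, along the path C8-H8 and O7-H7 change together. Along the path O7-H7 and H7-N9 change together. Along the path N9-C6 lags behind C8-H8. In numbers, C8-H8 reaches half of its change at 31% of the stretch of the path in which the bonds change, and N9-C6 reaches half of its change at 82% of that stretch. As for an intermediate, the path runs in two stages through a single transition state, with no minimum between them.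

How much of N9-C6 remains at the far limit of the stretch, and how far has H8 moved from C8? At 100% of the stretch of the path in which the bonds change the electronic energy at B3LYP-D3(BJ)/def2-SVP in the gas phase is 34.9 kcal/mol above the complex of the two partners, with H8-C6 at 1.09 Å (bond order 0.94), H7-N9 at 1.02 Å (0.84), C8-H8 at 2.63 Å (0.00), O7-H7 at 1.82 Å (0.06), N9-C6 at 1.95 Å (0.35). The point at 100% of that stretch is not the path's end: its energy stands 27.3 kcal/mol above the minimum at the product end of the path. Over the whole path the calculation gives a reaction energy of 7.6 kcal/mol in electronic energy between the minima at the two ends of the path at B3LYP-D3(BJ)/def2-SVP in the gas phase.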